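The question is what barrier this step has, how long its two forming bonds are at the saddle point, and where on the path that saddle point lies: `CC(=O)[N-:3]/[N+:7](C)=[N:1]/C.C[C:5](C)=[CH2:9]>>CC(=O)[N:3]1[N:7](C)[N:1](C)[C:5](C)(C)[CH2:9]1`.

At first sight the forecaster reasoned that the two methyl groups on C5 should make the carbon-carbon double bond electron-rich. The step drawn here, read from left to right, is a 1,3-dipolar cycloaddition of an azimine to an alkene. Partner A is `C/[N:1]=[N+:7](\C)[N-:3]C(C)=O`, which bears N1, N3 and N7, and partner B is `[CH2:9]=[C:5](C)C`, which bears C5 and C9. N3 carries the acetyl group and the formal negative charge, N7 carries a methyl group and the formal positive charge, and N1 carries a methyl group. C5 bears two methyl groups and C9 is a methylene end. Two bonds form, N1-C5 and N3-C9. N1-N7 drops to a single bond and C5-C9 drops to a single bond. The product `CC(=O)N1CC(C)(C)N(C)N1C` holds a five-membered ring of three nitrogen atoms and two carbon atoms.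

The forecaster concluded that the three-nitrogen dipole should act mainly as the electrophile. It reasoned that the acetyl group should pull electron density out of N3 and, probably mistakenly, that this terminus should be the more electrophilic end, which in this N-acyl azimine is more likely N1. On the forecaster's premise, N3-C9 should be the more advanced bond, and partial positive charge should build on C5, where the two methyl groups should stabilise it. N1-C5 should lag behind, and the forecaster pictured a distinctly asynchronous transition state with N3-C9 the shorter contact and N1-C5 the longer one. The forecaster reasoned that the gain of two sigma bonds and the ring closure should offset the conjugation lost in the dipole, and it expected a barrier in keeping with a reactive dipole meeting a simple alkene. The forecaster judged that the step should be quite exothermic and that the bonds should still be long at the saddle point. It concluded that the transition state should be central.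

The calculation locates a saddle point with a single imaginary frequency of 354i cm-1, and the path has a single stage. The optimised structure has N1-C5 measuring 2.15 Å at the transition state. The forecast of 2.45 Å for N1-C5 came out 0.30 Å too long. At the acetyl-bearing terminus the geometry shows N3-C9 measuring 2.13 Å. The forecast of 2.15 Å for N3-C9 came out 0.02 Å too long, which counts as a hit. For scale, the finished ring has N1-C5 measuring 1.48 Å at the product end of the path and N3-C9 measuring 1.46 Å.

Now the energy of the step. Unless something else is named, an energy here is an electronic energy at M06-2X/def2-TZVP on geometries from B3LYP-D3(BJ)/def2-SVP in the gas phase, and a barrier is counted from the complex of the two partners. The overall balance of the step is a reaction energy of -28.3 kcal/mol in electronic energy between the minima at the two ends of the path at M06-2X/def2-TZVP//B3LYP-D3(BJ)/def2-SVP in the gas phase. The climb to the saddle point appears first as an 8.1 kcal/mol barrier in electronic energy above the separated molecules at B3LYP-D3(BJ)/def2-SVP in the gas phase. The figure asked for is a 22.2 kcal/mol barrier in electronic energy above the complex of the two partners at M06-2X/def2-TZVP//B3LYP-D3(BJ)/def2-SVP in the gas phase. The blind forecast of 18.0 kcal/mol for the barrier in electronic energy above the complex of the two partners at M06-2X/def2-TZVP//B3LYP-D3(BJ)/def2-SVP in the gas phase came out 4.2 kcal/mol too low.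

Deforming the two molecules to their saddle-point shapes has its price: the electronic distortion energy of partner A at B3LYP-D3(BJ)/def2-SVP in the gas phase, 12.2 kcal/mol, and that of partner B, 11.9 kcal/mol, are about the same. Against this cost stands an electronic interaction energy of -16.1 kcal/mol between the two distorted partners at the transition state at B3LYP-D3(BJ)/def2-SVP in the gas phase.

How far have the bonds come at the saddle point? By bond order is meant the Wiberg bond order in the IAO basis, by charge the IAO charge, at B3LYP-D3(BJ)/def2-SVP. The two forming bonds show a bond order of 0.37 for N1-C5 at the transition state and a bond order of 0.38 for N3-C9. The two bonds drawn double in the reactants show a bond order of 1.31 for N1-N7 and a bond order of 1.45 for C5-C9. N1-C5 and N3-C9 are about equally far along at the transition state, with a synchronicity of 1.00 at the transition state. On average the two forming bonds stand at 39% of their change in bond order at the transition state. The blind forecast that the transition state would be central does not hold: the saddle point is early.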